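In `CC(C)=[C:5]1[O:8][C:7](=O)[C@@H:6]1c1ncco1>>CC(C)=[C:5]=[CH:6]c1ncco1.O=[C:7]=[O:8]`, the structure on the left has an alkene carbon bearing two methyl groups attached to C5 and an oxazole ring attached to C6. As drawn, from left to right, this step is a loss of carbon dioxide from a 4-alkylidene beta-lactone to an allene. The reactant `CC(C)=[C:5]1[O:8][C:7](=O)[C@@H:6]1c1ncco1` is built on a four-membered ring of C5, O8, C7 and C6. C5 has a double bond pointing out of the ring to the carbon with the two methyl groups, and its two ring neighbours are O8 and C6. C7 is the carbonyl carbon of the lactone: it bears an oxygen outside the ring by a double bond and has single bonds to O8 and C6. O8 is the ring oxygen, bonded to both C5 and C7. C6 is the stereocentre of the molecule as drawn; it bears a hydrogen and the oxazole ring, which is attached through the carbon lying between the nitrogen and the oxygen of that ring. Two bonds break, C6-C7 and O8-C5, and they are opposite sides of the four-membered ring. The two remaining sides are kept: C6-C5 rises to a double bond, and C7-O8 rises to a double bond. The oxazole ring and the two methyl groups are outside these bond changes as drawn. The four-membered ring is gone, and two molecules stand on the right. In the allene `CC(C)=[C:5]=[CH:6]c1ncco1`, C5 has two double bonds, one of them new, to C6. In `O=[C:7]=[O:8]`, C7 now bears O8 by a new double bond.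
Barriers from the reactant at its lowest located minimum, in electronic energy, in the gas phase, on geometries optimised at B3LYP-D3(BJ)/def2-SVP. This step's barrier is 43.3 kcal/mol at B3LYP-D3(BJ)/def2-SVP and 39.5 kcal/mol at B3LYP-D3(BJ)/def2-TZVP: it moves by -3.8 kcal/mol. Among the 39 steps of its class computed alike the median move is -3.7 kcal/mol; between -4.1 kcal/mol and -3.1 kcal/mol lie eight of ten: this step lies inside that span. What to allow for on a next step of this class computed alike: 0.6 kcal/mol around the barrier at B3LYP-D3(BJ)/def2-SVP with the class's median added, as in eight of ten or more of these steps. On this step itself 43.3 kcal/mol with the median added gives 39.6 kcal/mol, 0.1 kcal/mol from the 39.5 kcal/mol at B3LYP-D3(BJ)/def2-TZVP: within that allowance; taken as it is, the barrier at B3LYP-D3(BJ)/def2-SVP misses that at B3LYP-D3(BJ)/def2-TZVP by 3.8 kcal/mol; this step is itself among the 39 steps counted. B3LYP-D3(BJ)/def2-TZVP puts this step's barrier too low: on the same geometries ωB97M-V/def2-TZVP gives 46.8 kcal/mol.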